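Ethoxy member: `CCOc1cc[c:6]([O:5]/[C:4](C(F)(F)F)=[N:7]/C)cc1>>CCOc1cc[c:6]([N:7](C)[C:4](C(F)(F)F)=[O:5])cc1`

Chloro member: `C/[N:7]=[C:4](\C(F)(F)F)[O:5][c:6]1ccc(Cl)cc1>>C[N:7]([C:4](C(F)(F)F)=[O:5])[c:6]1ccc(Cl)cc1`

The pair shown is made of two reactions of a single class: each time, from left to right as drawn, a Chapman rearrangement.

The single change between the two structures is the group on the benzene ring: the ethoxy member carries an ethoxy group where the chloro member carries a chlorine atom. On the left-hand side of each reaction stands an imidate: O5 links the ring carbon C6 to C4, C4 bears a trifluoromethyl group, and a double bond joins C4 to N7, which carries a methyl group. On the right-hand side stands a tertiary amide: N7 carries the methyl group, C4 and the ring carbon C6, and C4 is double-bonded to O5. The same bonds change in both reactions. The right-hand side has the new bond C6-N7, and C6-O5 is gone. O5-C4 rises to a double bond, and C4-N7 drops to a single bond. The changed group stands on none of the atoms whose bonds change, and on no atom next to one. It is attached to the ring carbon para to C6, three ring bonds from C6 in either direction round the ring. That places it four bonds from O5 on the left-hand side and four bonds from N7 on the right-hand side. The ethoxy group is joined to this ring carbon through its oxygen atom, and the chlorine atom is joined to it directly.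

Reaction energies are ranked with their signs, the more negative being the lower, and not ranked at 1.0 kcal/mol or less apart; neither the kind of energy nor the medium changes: each number is an electronic reaction energy in the gas phase; at neither level is a structure relaxed again: reactants and products stand as optimised at B3LYP-D3(BJ)/def2-SVP; both reaction energies are defined alike: the difference between the reactant and the product, each at its lowest located minimum, with the left-hand side subtracted.

At B3LYP-D3(BJ)/def2-SVP the ethoxy member shows a reaction energy of -22.8 kcal/mol, the chloro member one of -21.5 kcal/mol; the difference comes to 1.3 kcal/mol, and the lower value belongs to the ethoxy member.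

For the reaction energy at ωB97M-V/def2-TZVP the calculation returns -22.7 kcal/mol for the ethoxy member and -21.4 kcal/mol for the chloro member: the ethoxy member is lower in reaction energy by 1.3 kcal/mol.

On paper, the chloro member's reaction forwards and the ethoxy member's backwards add up to an exchange, whose energy is the chloro member's reaction energy less the ethoxy member's.

As the level changes, the ethoxy member's reaction energy shifts by +0.1 kcal/mol, the chloro member's by +0.1 kcal/mol: the difference stays at +1.3 kcal/mol, the same to the tenth.

Within the class (178 counted pairs from 132 reactions), by size, reaction energies shift by 1.3 kcal/mol in the median and differences change by 0.5 kcal/mol; eight in ten differences change by no more than 0.9 kcal/mol; ranking is possible at B3LYP-D3(BJ)/def2-SVP for 67 pairs: at ωB97M-V/def2-TZVP the ranking comes out the same in 48, opposite in none, too close to call in 19; this pair was itself counted for the class.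

For a pair of the class that was not counted, the difference at B3LYP-D3(BJ)/def2-SVP serves as the estimate at ωB97M-V/def2-TZVP, to within 0.9 kcal/mol eight times out of ten; in 48 of the 67 ranked pairs the lower member stays the same; for a single reaction energy the median shift is 1.3 kcal/mol: at least twice a difference's 0.5 kcal/mol; agreement between the two settings is counted; the accuracy of either level is a separate matter.

In this pair the difference is the same to the tenth at both settings, within the rule's 0.9 kcal/mol; the ethoxy member stays the lower member, at B3LYP-D3(BJ)/def2-SVP and at ωB97M-V/def2-TZVP.

How often such an estimate holds was counted on some computed cases of the class; for further cases it may hold less often.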